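Notes to self on a formyl shift around a five-membered ring. The starting structure is `CC[C:3]1=[CH:2][CH:7]=[CH:1][C@:5]1(C)[CH:9]=O`. C5 is the saturated ring carbon and carries a methyl group and a formyl group, whose carbon is C9. C5 has two ring neighbours: C1 bears a hydrogen, and C3 bears the ethyl group. Further round the ring, C2 and C7 each bear a hydrogen, and the drawing has its double bonds at C2-C3 and C1-C7.

The formyl group can move to either neighbour of C5, and that is the fork. One path is the shift away from the group, the group being the ethyl, drawn as `CC[C:3]1=[CH:2][CH:7]=[CH:1][C@:5]1(C)[CH:9]=O>>CC[C:3]1=[C:5](C)[C@@H:1]([CH:9]=O)[CH:7]=[CH:2]1`. Here C9-C5 breaks and C9-C1 forms. In the ring, C5-C3 rises to a double bond and C7-C2 rises to a double bond, while C1-C7 drops to a single bond and C2-C3 drops to a single bond. The product is `CC[C:3]1=[C:5](C)[C@@H:1]([CH:9]=O)[CH:7]=[CH:2]1`, with C1 bearing a hydrogen and the formyl group, and with the methyl and ethyl groups both on double-bond carbons.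

The other path is the shift onto the substituted carbon, drawn as `CC[C:3]1=[CH:2][CH:7]=[CH:1][C@@:5]1(C)[CH:9]=O>>CC[C@:3]1([CH:9]=O)[CH:2]=[CH:7][CH:1]=[C:5]1C`. The reactant in this drawing is the mirror image of the starting structure above, but either enantiomer can take either path. C9-C5 breaks here as well, and C9-C3 forms. In the ring, C5-C1 rises to a double bond and C2-C7 rises to a double bond, while C3-C2 drops to a single bond and C7-C1 drops to a single bond. The product is `CC[C@:3]1([CH:9]=O)[CH:2]=[CH:7][CH:1]=[C:5]1C`, with C3 bearing both the ethyl group and the formyl group.

The forecaster reasoned that C9 would have to approach a carbon already bearing the ethyl group on the way to C3. It reasoned that bending the ethyl group out of plane would cost more than bending a hydrogen. The forecaster thought that the C3 product would hold ethyl and formyl on a new quaternary carbon and would take the ethyl group out of conjugation. The forecaster thought that the C1 product should keep both alkyl groups on double-bond carbons to stabilise the conjugated system. Part of that stabilisation should reach the transition state of this path. The forecaster expected that the shift away from the group would have the lower barrier, and it judged that the gap would come mainly from the ethyl group at C3 and the poorer conjugation of its product.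

The setting, unless another is named: electronic energy, ωB97M-V/def2-TZVP//B3LYP-D3(BJ)/def2-SVP, the gas phase, with a barrier measured from the reactant at its lowest located minimum. On the order of the two barriers, the blind forecast that the shift away from the group path would have the lower barrier does not hold: the barrier in electronic energy above the reactant at its lowest located minimum at ωB97M-V/def2-TZVP//B3LYP-D3(BJ)/def2-SVP in the gas phase on the shift onto the substituted carbon path, 14.0 kcal/mol, is lower than that on the shift away from the group path, 15.6 kcal/mol. The blind forecast of 2.5 kcal/mol for the gap by which the shift away from the group path would lie below the other, both barriers taken in electronic energy above the reactant at its lowest located minimum at ωB97M-V/def2-TZVP//B3LYP-D3(BJ)/def2-SVP in the gas phase, came out 4.1 kcal/mol too large.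

Between the two paths, the barrier in electronic energy above the reactant at its lowest located minimum at ωB97M-V/def2-TZVP//B3LYP-D3(BJ)/def2-SVP in the gas phase of the shift onto the substituted carbon path lies 1.6 kcal/mol below that of the shift away from the group path. The shift onto the substituted carbon path is favoured over the shift away from the group path, of the paths computed.

Now the two transition states. The bond orders are of Wiberg's kind, in the IAO basis and the charges are IAO charges, at B3LYP-D3(BJ)/def2-SVP. For their place along the paths, the transition state is central in both paths. The two paths are about the same in the mean share of their change in bond order that the two forming and breaking bonds have made, the charge on C9 and the charge on C5, all at the transition state.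

Now path by path. At the transition state of the shift away from the group path, C9-C5 and C9-C1 are about equally far along. The companion number there is a synchronicity of 0.97 at the transition state of the shift away from the group path. The other path comes to a synchronicity of 0.92 at the transition state of the shift onto the substituted carbon path.

The receiving carbons are the next thing to compare, and the shift away from the group has C1 with a charge of -0.15 e at the transition state of the shift away from the group path. The receiving atom on the other path is C3 with a charge of 0.01 e at the transition state of the shift onto the substituted carbon path.

As for where each path ends, the reaction energy in electronic energy between the reactant and the product, each at its lowest located minimum at ωB97M-V/def2-TZVP//B3LYP-D3(BJ)/def2-SVP in the gas phase on the shift away from the group path, 0.0 kcal/mol, and that on the shift onto the substituted carbon path, -0.3 kcal/mol, are about the same.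

For the dependence of the gap on the method, the barrier in electronic energy above the reactant at its lowest located minimum at B3LYP-D3(BJ)/def2-SVP in the gas phase on the shift onto the substituted carbon path, 13.3 kcal/mol, is lower than that on the shift away from the group path, 14.5 kcal/mol.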